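How high is the barrier for turning the carbamate on this ring? Start with the drawing:

`C12([CH2:3][N:7]([CH2:4]CN1/C=C/C(c1ccccc1O)=O)[C:1](=[O:6])[O:2][C:5](C)(C)C)CC2`

The moving part is C1-N7, which joins the carbonyl carbon C1 to the ring nitrogen N7. What happens here is a rotation about the bond from carbon to nitrogen of a carbamate. C1 also carries the carbonyl oxygen O6 and the ether oxygen O2, and O2 leads on to the tert-butyl group, whose central carbon is C5. N7 sits in a piperazine ring, flanked by the methylenes C3 and C4; C3 leads to the spiro cyclopropane carbon, and the far ring nitrogen holds a vinyl ketone chain ending in a hydroxyphenyl ring. Both energies and geometries were taken from a neural network potential named OrbMol v2.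

The forecaster started from the lone pair of N7, which it took to be shared into the carbonyl, giving C1-N7 partial double character and keeping N7 nearly flat. Turning the ring until that lone pair left overlap with the carbonyl, it reasoned, would lose most of the resonance, though donation from O2 would still support the carbonyl, which is why carbamates turn more easily than amides. At the saddle it pictured N7 pyramidalising, its lone pair leaning to whichever side avoided the oxygen lone pairs, and the axis stretching to almost a single bond. C3 and C4 looked only remotely different to it, the spiro cyclopropane being a step removed from N7, and it allowed that bulk a trifling effect on the balance of the rotamers and little on the barrier. The tert-butyl group stayed out of the way across O2-C1, and the enaminone and hydroxyphenyl end lay far off across the ring, draining only a little electron density. With nothing around the molecule to stabilise the polar resting form, it settled on a barrier a little under the usual carbamate values.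

Now the calculation. Barriers start from the first minimum, in gas-phase electronic energy. The turn costs a 19.7 kcal/mol barrier. The path started from one initial conformer. The end lies at 0.5 kcal/mol against the start, which counts as level.

Next, the geometry of the turn. C3 and C4 trade places: C3 is on the side of O6 at the outset, C4 at the finish. The torsion angle O6-C1-N7-C3 runs from about 10° at the outset to -67° at the top and to about -170° at the finish. The torsion O6-C1-N7-C4 passes from about 170° through 64° at the top to about -20°. At the top C3 and C4 straddle the carbonyl plane and lean toward O6. C1-N7 is 1.43 Å at the top, against 1.38 Å at the outset and 1.38 Å at the finish. At the top the angle sum at N7 comes to about 340°; it is 356° at the outset and 355° at the finish. Only one of the two paths over the top was computed. C1-O6 is 1.21 Å at all three points. The tilt about O2-C1, counted from flat, stays at about 0° throughout. The potential imitates ωB97M-V with def2-TZVPD.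

Time to check the forecast. For the barrier the forecast came to 15.0 kcal/mol, 4.7 kcal/mol too low. The guess of 1.44 Å for the axis at the saddle point was 0.01 Å too long.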